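`O=[C:9]=[CH:4]F.C1COC([CH:8]=[O:3])O1>>O=[C:9]1[C@@H:4](F)[C@H:8](C2OCCO2)[O:3]1`

`O=[C:9]=[CH:4]Cl.C1COC([CH:8]=[O:3])O1>>O=[C:9]1[C@@H:4](Cl)[C@H:8](C2OCCO2)[O:3]1`

The pair shown is made of two reactions of a single class: from left to right as drawn, a [2+2] cycloaddition of a ketene with a carbonyl compound to a beta-lactone each time.

Both members have the same aldehyde on the left-hand side: C8 carries O3 through a double bond, one hydrogen atom and a dioxolane ring, a five-membered ring with two oxygen atoms. Beside it stands a ketene, in which C4 is double-bonded to C9 and C9 is double-bonded to its own oxygen atom. C4 also carries one hydrogen atom and the varied group: a fluorine atom in the fluoro member, a chlorine atom in the chloro member. The right-hand side of each member is one molecule, a beta-lactone, whose four-membered ring runs through C4, C8, O3 and C9. Two bonds form in both members: C4-C8 joins the halogen-bearing carbon to the aldehyde carbon, and C9-O3 joins the central ketene carbon to the aldehyde oxygen. C4-C9 drops to a single bond, and C8-O3 drops to a single bond. No pair of atoms bonded on the left-hand side comes apart on the right-hand side. The halogen is the one group that differs between the members. It sits directly on C4, an atom whose bonds change: on the end of the ketene on the left-hand side, on a ring carbon bonded to C8 and C9 on the right-hand side.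

The structures of reactants and products were optimised once, at B3LYP-D3(BJ)/def2-SVP, and their harmonic frequencies come from that level too; both reaction energies are defined alike: the difference between the separate, relaxed molecules of the two sides, with the left-hand side subtracted; a difference of 1.0 kcal/mol or less is too close to call; above that, the lower reaction energy is the more negative or less positive one; what is compared throughout is the reaction energy at B3LYP-D3(BJ)/def2-SVP in the gas phase; the conditions behind a free energy are an ideal gas at 1 atm for each molecule, and 298.15 K; where two molecules become one, the free motion of two is traded for vibration in one, and the entropy so lost puts the reaction energy in free energy above the electronic one.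

For the reaction energy in electronic energy the calculation returns -50.1 kcal/mol for the fluoro member and -43.0 kcal/mol for the chloro member; the fluoro member's reaction energy is the lower of the two, by 7.1 kcal/mol.

In free energy the fluoro member shows a reaction energy of -31.8 kcal/mol, the chloro member one of -24.3 kcal/mol, so that the fluoro member lies 7.5 kcal/mol lower.

Subtracting the fluoro member's reaction energy from the chloro member's gives the energy of a formal exchange: the chloro member's reaction forwards, the fluoro member's backwards.

The step from electronic energy to free energy changes the reaction energy of the fluoro member by +18.3 kcal/mol and that of the chloro member by +18.7 kcal/mol; with its sign, the difference is +7.1 kcal/mol before and +7.5 kcal/mol after the change, 0.4 kcal/mol apart.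

For 461 pairs from 357 reactions of the class, the median sizes are 18.1 kcal/mol for the shift of a reaction energy and 0.3 kcal/mol for the change of a difference; in eight pairs out of ten the change stays at 0.7 kcal/mol or less; of 393 pairs with a lower member in electronic energy, that member is still the lower in free energy in 378, the other one in none, and the call is too close in 15; this pair was itself counted.

Given a further pair from this class, the difference in electronic energy is kept as the estimate in free energy, with 0.7 kcal/mol either way covering eight cases out of ten; the ranking is kept in 378 of 393 ranked pairs; single reaction energies are shifted at least twice as much, 18.1 kcal/mol against 0.3 kcal/mol in the median; what is measured is the change of the kind of energy, not the error of the harmonic treatment.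

Held against that rule, this pair's difference changes by 0.4 kcal/mol, within the rule's 0.7 kcal/mol; in electronic energy as in free energy, the lower reaction energy belongs to the fluoro member.

How often such an estimate holds was counted on some computed cases of the class; for further cases it may hold less often.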